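What can be read off the drawings alone? The alkene is `Fc1cccc([CH:6]=[CH2:10])c1`. Its carbon C6 carries a benzene ring, and that ring bears a fluorine at the position meta to the vinyl group. C10 is the unsubstituted methylene end. The oxidant is `C[C:7](=[O:3])[O:5][OH:1]`: a methyl group on the carbonyl carbon C7, the carbonyl oxygen O3, and a chain from O5 through O1 to H1. The products are `Fc1cccc([C@@H:6]2[CH2:10][O:1]2)c1` and `C[C:7]([OH:3])=[O:5]`. So O1 must end up joined to both alkene carbons. C10-O1 forms and C6-O1 forms, while O1-O5 breaks. The hydrogen changes its place as well: O1-H1 breaks and H1-O3 forms.

What would one expect without a calculation? The forecaster pictured all five bond changes passing through a single transition state, so that the path would run in one stage. The forecaster reasoned that the aryl ring should steady positive charge at C6, and that the fluorine would offset this slightly. The barrier was therefore expected to be that of an ordinary alkene toward a peracid. Since C6 was thought to carry charge best, the forecaster expected the bond to C10 to take the lead. The transfer of H1 was expected to come only once the peroxide bond had given way, so C10-O1 should change before O1-H1. The forecaster judged the step strongly exothermic, and so the transition state should come early.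

Before any number can be weighed, its meaning has to be fixed. On the bonds, by bond order is meant the Wiberg bond order in the IAO basis, by charge the IAO charge. On the energies, unless something else is named, an energy here is an electronic energy at B3LYP-D3(BJ)/def2-SVP in the gas phase, and a barrier is counted from the complex of the two partners.

Where do the atoms stand at the reactant end of the stretch, and what has been paid there? In the calculation, at 3% of the stretch of the path in which the bonds change the electronic energy at B3LYP-D3(BJ)/def2-SVP in the gas phase is 12.2 kcal/mol above the complex of the two partners, with C10-O1 at 2.27 Å (bond order 0.08), C6-O1 at 2.56 Å (0.05), H1-O3 at 1.73 Å (0.10), O1-H1 at 0.99 Å (0.75), O1-O5 at 1.51 Å (0.89).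

Where on the path does the top lie? The computed path shows that the transition state comes at 31% of the stretch of the path in which the bonds change. On the matter of position, the blind forecast that the transition state would be early holds: judged by how far the bond changes have come, the transition state is early.

How high is that top? The path's own level yields a barrier in electronic energy above the complex of the two partners at B3LYP-D3(BJ)/def2-SVP in the gas phase that comes to 21.1 kcal/mol. A sceptic wants a second opinion on the same geometry, and it is a barrier in electronic energy above the complex of the two partners at ωB97M-V/def2-TZVP//B3LYP-D3(BJ)/def2-SVP in the gas phase that comes to 31.3 kcal/mol. As for the height, the blind forecast of 18.0 kcal/mol for the barrier in electronic energy above the complex of the two partners at B3LYP-D3(BJ)/def2-SVP in the gas phase came out 3.1 kcal/mol too low.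

Which bonds carry the change at the top? The peroxide bond and the two carbon-oxygen contacts are the ones to ask about. O1-O5 and C10-O1 are about equally far along at the transition state, and at the transition state, C10-O1 is further along than C6-O1. The hydrogen is the remaining question: at the transition state, C10-O1 is further along than O1-H1.

What does the molecule look like past the top? The things to look at are the two distances from O1 to the carbons, the peroxide bond, and where H1 sits. The calculation finds that at 52% of the stretch of the path in which the bonds change the electronic energy at B3LYP-D3(BJ)/def2-SVP in the gas phase is 13.8 kcal/mol above the complex of the two partners, with C10-O1 at 1.64 Å (bond order 0.74), C6-O1 at 2.15 Å (0.31), H1-O3 at 1.60 Å (0.19), O1-H1 at 1.03 Å (0.67), O1-O5 at 2.04 Å (0.23).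

In what sequence do the changes reach their midpoints? For the methylene end, C10-O1 is half changed at 35% of the stretch of the path in which the bonds change, and for the hydrogen's old bond, O1-H1 is half changed at 79% of that stretch. The blind forecast that C10-O1 would change before O1-H1 along the path holds: along the path O1-H1 lags behind C10-O1.

Is there any break in the course of the path? Regarding its shape, the forecast that the path would run in one stage holds: along the path the bonds change in one stage.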